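What changes between the two sides of this step, atom by atom?

Read the groups straight off the drawing, `[CH:5]#[N+:2][S-:9].COC(=O)[C:1]#[N:8]>>COC(=O)[c:1]1[s:9][n:2][cH:5][n:8]1`. Two molecules stand on the left. In `[CH:5]#[N+:2][S-:9]`, C5 bears one hydrogen and is triply bonded to N2, which carries a formal positive charge; N2 is bonded to S9, a terminal sulfur with a formal negative charge. In `COC(=O)[C:1]#[N:8]`, C1 bears the methyl ester group through its carbonyl carbon and is triply bonded to N8, a nitrogen with no substituent. The step drawn here, read from left to right, is a 1,3-dipolar cycloaddition of a nitrile sulfide to a nitrile.

One molecule stands on the right, `COC(=O)[c:1]1[s:9][n:2][cH:5][n:8]1`, a five-membered ring of C1, S9, N2, C5 and N8, with the methyl ester group on C1 and a hydrogen on C5. Two bonds are new on this side: C5-N8 forms, and S9-C1 forms. No atom is lost from either molecule. C5-N2 and N8-C1, each a triple bond on the left, are the two double bonds of the ring here. The product carries no formal charge.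

Both levels are run on one set of geometries, from B3LYP-D3(BJ)/def2-SVP; electronic energies in the gas phase are used throughout; by reaction energy is meant the difference between the separate, relaxed molecules of the two sides. This step's reaction energy is -60.5 kcal/mol at B3LYP-D3(BJ)/def2-SVP and -58.5 kcal/mol at B3LYP-D3(BJ)/def2-TZVP, a shift of +2.0 kcal/mol. For this class (61 counted steps), the shift has a median of +3.3 kcal/mol, eight of ten from +2.6 kcal/mol to +4.0 kcal/mol; this step is among those counted and lies under that span. As to a further step of the class, the class's rule gives its reaction energy at B3LYP-D3(BJ)/def2-TZVP as the one at B3LYP-D3(BJ)/def2-SVP plus 3.3 kcal/mol, usually to within 0.7 kcal/mol, as far as that span reaches from the median; it is the shift's spread that the margin measures: how near either level comes to the true value is another matter. For this step the rule yields -60.5 kcal/mol plus 3.3 kcal/mol, that is -57.2 kcal/mol; the calculation at B3LYP-D3(BJ)/def2-TZVP has -58.5 kcal/mol, a gap of 1.3 kcal/mol, outside the margin.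

How often such an estimate holds was counted on some computed cases of the class; for further cases it may hold less often.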